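Which bonds have to be made and broken, named by their atom labels, in the step `COC(=O)[C:6](/[CH:2]=[N:4]/C1CCC1)=[N+:8]=[N-:5]>>COC(=O)[c:6]1[cH:2][n:4](C2CCC2)[n:5][n:8]1`?

The step drawn here, read from left to right, is a ring closure of an alpha-diazoimine to a 1,2,3-triazole.

N4-N5 is the one new bond on the product side, and every pair of atoms bonded on the left is still bonded on the right. The left-hand molecule is an open chain built around C6. This carbon carries the diazo group, with N8 as the central nitrogen, bonded to C6, and N5 as the terminal nitrogen. C6 is also bonded to C2, the imine carbon, whose double bond runs to N4. As drawn, N8 bears a formal positive charge and N5 a formal negative charge. A methyl ester group sits on C6, a cyclobutyl group sits on N4, and C2 carries one hydrogen. The right-hand molecule is a neutral triazole, a five-membered ring of three nitrogens and two carbons. The new bond joins the terminal nitrogen N5 to the imine nitrogen N4, and this closes the ring. Written with alternating double and single bonds, the ring shows three further changes: N4-C2 and C6-N8 each drop to a single bond, and C2-C6 rises to a double bond. N4 ends up bonded to C2, N5 and the cyclobutyl group, and it carries no formal charge on the right.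

The level is B3LYP-D3(BJ)/def2-SVP in the gas phase, for geometries and harmonic frequencies too; the two reaction energies told here are taken between the reactant and the product, each at its lowest located minimum, as the product side's energy less the reactant side's; in this class one molecule becomes another. This step's reaction energy: -17.9 kcal/mol in electronic energy, -15.8 kcal/mol with zero-point energy; the correction is +2.1 kcal/mol. Every vibration keeps some energy even at absolute zero, its zero-point energy; no molecule is gained or lost here, so the correction reflects stiffer or softer vibrations, not more or fewer of them. Class aside, over 14,077 computed steps in which one molecule becomes another, none larger than 26 non-hydrogen atoms, the corrections have their median at 0.0 kcal/mol; -0.9 kcal/mol to +1.8 kcal/mol holds four in five; for any such step of a class not counted here the electronic reaction energy stands as the estimate; margin 1.8 kcal/mol. Set apart as this class, 92 counted steps show a median correction of +2.1 kcal/mol, with +1.8 kcal/mol to +2.5 kcal/mol for four in five; the step told here stands inside that range. The finer rule puts the reaction energy with zero-point energy of a further step of the class at its electronic reaction energy plus 2.1 kcal/mol, margin 0.4 kcal/mol (how far that range reaches from its median); what the margin covers is the correction's spread, not the error of a reaction energy. Worked on this step, the rule by the count of molecules keeps -17.9 kcal/mol; computed: -15.8 kcal/mol; 2.1 kcal/mol apart, outside the count's margin of 1.8 kcal/mol. The class's rule on this step: -17.9 kcal/mol plus 2.1 kcal/mol gives -15.8 kcal/mol, which is the computed value to the tenth; of the two the class's rule lands nearer.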